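First, what sits at the reacting atoms, straight off the drawing: `C[N+:9](C)(C)[N-:4][C:2](=[O:7])[c:1]1ccc(Cl)cc1>>C[N:9](C)C.Clc1cc[c:1]([N:4]=[C:2]=[O:7])cc1`. As drawn, from left to right, this step is a Curtius-type rearrangement of an N-acyl aminimide, the carbon group passing from the acyl carbon to nitrogen as the tertiary amine leaves. The reactant is a single molecule with two neighbouring nitrogens of opposite formal charge. N9 carries the positive charge and three methyl groups. N4 carries the negative charge, and its two neighbours are N9 and C2. C2 is the carbonyl carbon, double-bonded to O7, and its third neighbour is C1, a carbon of a six-membered benzene ring with a chlorine para to C1. Two bonds break, N4-N9 and C1-C2, and one bond forms, C1-N4. N9 leaves with its three methyl groups as trimethylamine, a neutral molecule. C1 passes from C2 to N4, and C2-N4 rises to a double bond. The other product is an aryl isocyanate, in which the atoms run C1, N4, C2, O7 in a chain, and C2 has double bonds to both N4 and O7.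

A barrier is counted from the reactant at its lowest located minimum; every barrier here is an electronic energy at B3LYP-D3(BJ)/def2-SVP; a solvent model enters by single points alone, on the geometries optimised in the gas phase. The barrier of this step is 40.1 kcal/mol in a conductor-like polarizable continuum model of acetonitrile, 40.0 kcal/mol in the SMD (solvation model based on density) continuum model of acetonitrile, and the shift is -0.1 kcal/mol. Taking the 33 counted steps of the class together, the median shift of the barrier is -0.3 kcal/mol; eight of ten lie between -0.4 kcal/mol and -0.1 kcal/mol; this step, itself counted, lies at the upper edge of that span. As for a further step of this class, take 0.3 kcal/mol off the value in the conductor-like model of acetonitrile, and the result estimates that step's barrier in the SMD model of acetonitrile, the margin being 0.2 kcal/mol, the farthest that the span runs from its median; the margin tells how well the one model's barrier can stand in for the other's, nothing on either model's accuracy; with 0.2 kcal/mol of margin on 0.3 kcal/mol, eight cases of ten share the sign of the shift, while its size runs from -0.4 kcal/mol to -0.1 kcal/mol: which way is settled, how far is not. This step's barrier by the rule is 40.1 kcal/mol less 0.3 kcal/mol, which is 39.8 kcal/mol, beside 40.0 kcal/mol computed in the SMD model of acetonitrile, and that leaves 0.2 kcal/mol, inside the margin; had nothing been taken off, only 0.1 kcal/mol would lie between the two: this step is served better without the rule.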